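Take your pen and find the bonds to make and to break, atom label by atom label, in the drawing: `c1ccc([C:5](=[O:4])[N-:2][N+:1]#[C:9]c2ccccn2)cc1>>c1ccc(-[c:5]2[o:4][c:9](-c3ccccn3)[n:1][n:2]2)cc1`. The step drawn here, read from left to right, is a ring closure of an N-acyl nitrile imine to a 1,3,4-oxadiazole.

What is new on the product side? C9-O4 is the new bond, and it closes the ring. What is gone? Every pair of atoms bonded on the left is still bonded on the right, so the drawing has no bond that breaks. Look at the bonds around the new one, with the product ring drawn in alternating single and double bonds. C5-O4 drops to a single bond. N2-C5 rises to a double bond. C9-N1, a triple bond on the left, is a double bond on the right.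

What is the molecule on the left? Read it from the phenyl ring, which hangs on C5, the carbonyl carbon, whose oxygen is O4. C5 also bears N2, a nitrogen with a formal negative charge. N2 is joined to N1, a nitrogen with a formal positive charge, and N1 carries C9. On C9 stands a pyridine ring, attached through the ring carbon next to the pyridine nitrogen.

And the molecule on the right? It is neutral, with no formal charges, and its central ring has five members: one oxygen, two nitrogens and two carbons. What sits at the reacting atoms? C9 carries the pyridine ring, and C5, the other carbon bonded to O4, carries the phenyl ring.

Electronic energies in the gas phase are used throughout; both levels are run on one set of geometries, from B3LYP-D3(BJ)/def2-SVP; reaction energies are differences between the reactant and the product, each at its lowest located minimum. From B3LYP-D3(BJ)/def2-SVP to B3LYP-D3(BJ)/def2-TZVP this step's reaction energy goes from -32.6 kcal/mol to -32.1 kcal/mol: the reaction energy shifts by +0.5 kcal/mol. In this class, with 134 steps counted, the shift has a median of +0.9 kcal/mol, eight of ten from +0.1 kcal/mol to +1.4 kcal/mol; this step, one of those counted, lies inside that span. On a further step of the class, the reaction energy at B3LYP-D3(BJ)/def2-TZVP is estimated as the one at B3LYP-D3(BJ)/def2-SVP plus 0.9 kcal/mol; the margin is 0.8 kcal/mol (how far the span above reaches from its median); what the margin covers is the shift's spread among the counted steps, not the error of either level. On this step: -32.6 kcal/mol plus 0.9 kcal/mol gives -31.7 kcal/mol, against -32.1 kcal/mol at B3LYP-D3(BJ)/def2-TZVP; 0.4 kcal/mol apart, inside the margin. B3LYP-D3(BJ)/def2-TZVP puts this step's reaction energy too high: on the same geometries ωB97M-V/def2-TZVP gives -41.8 kcal/mol.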